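How high is the barrier between this azide and this alkyne, and what does the transition state look like?

Start with what the forecaster could see: the two structures, the bonds that change, the level and the medium. What it could not see was any number of the calculation. Here is the reaction as drawn: `C[Si](C)(C)[N:3]=[N+:7]=[N-:6].FC(F)C[C:8]#[CH:1]>>C[Si](C)(C)[n:3]1[n:7][n:6][cH:1][c:8]1CC(F)F`. The step drawn here, read from left to right, is a 1,3-dipolar cycloaddition of an azide to an alkyne. Partner A is `C[Si](C)(C)[N:3]=[N+:7]=[N-:6]`, which bears N3, N6 and N7, and partner B is `[CH:1]#[C:8]CC(F)F`, which bears C1 and C8. Two bonds form, N3-C8 and N6-C1. The ring of the product holds five atoms: N3, N7, N6, C1 and C8. The trimethylsilyl group stays on N3, the difluoroethyl chain stays on C8, and C1 keeps its hydrogen.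

The forecaster reasoned that neither partner was strongly activated. The forecaster judged the pull of the difluoroethyl group to be weak with a methylene between its fluorinated carbon and the triple bond. It thought the trimethylsilyl group on N3 would do nothing to ease the barrier. The forecaster concluded that the step would be slow, and it guessed a figure for the barrier from that.

The forecaster mistook N6 for the more nucleophilic end, which in an azide is the substituted nitrogen, here N3. It reasoned that C1 was the more accessible alkyne carbon. The forecaster expected N6-C1 to be the shorter of the two forming bonds at the transition state. It reasoned that N3-C8 would stay longer because it joined two substituted atoms. The forecaster reasoned that closing the ring would release a great deal of energy. It concluded that the transition state would be early.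

Turn now to the calculation, where the saddle point has a single imaginary frequency of 467i cm-1. The optimised structure has N3-C8 at 2.18 Å at the transition state. The forecast of 2.30 Å for N3-C8 came out 0.12 Å too long, which counts as a hit. The other new bond appears as N6-C1 at 2.11 Å. The forecast of 2.15 Å for N6-C1 came out 0.04 Å too long, which counts as a hit. Side by side, N6-C1 at the transition state, 2.11 Å, is shorter than N3-C8, 2.18 Å. The closed ring has N3-C8 at 1.37 Å at the product end of the path and N6-C1 at 1.36 Å.

Next come the energies. The level is ωB97X-D/def2-TZVP//B3LYP-D3(BJ)/def2-SVP in the gas phase, the energies are given in electronic energy and a barrier is counted from the complex of the two partners, unless something else is named. One figure for the climb is a barrier that comes to 16.5 kcal/mol above the separated molecules, in electronic energy at B3LYP-D3(BJ)/def2-SVP in the gas phase. The figure your question asks for is a barrier that comes to 28.3 kcal/mol above the complex of the two partners, in electronic energy at ωB97X-D/def2-TZVP//B3LYP-D3(BJ)/def2-SVP in the gas phase. The blind forecast of 26.0 kcal/mol for the barrier in electronic energy above the complex of the two partners at ωB97X-D/def2-TZVP//B3LYP-D3(BJ)/def2-SVP in the gas phase came out 2.3 kcal/mol too low. The step as a whole comes with a reaction energy that comes to -60.8 kcal/mol between the minima at the two ends of the path, in electronic energy at ωB97X-D/def2-TZVP//B3LYP-D3(BJ)/def2-SVP in the gas phase.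

Where does the climb go? Distortion is one place to look: the electronic distortion energy of partner A at B3LYP-D3(BJ)/def2-SVP in the gas phase, 21.3 kcal/mol, is larger than that of partner B, 9.4 kcal/mol. The two partners then meet with an electronic interaction energy of -14.3 kcal/mol between the two distorted partners at the transition state at B3LYP-D3(BJ)/def2-SVP in the gas phase. On the orbital side, the gap from the HOMO of partner A to the LUMO of partner B at B3LYP-D3(BJ)/def2-SVP, 7.8 eV, and the gap from the HOMO of partner B to the LUMO of partner A at B3LYP-D3(BJ)/def2-SVP, 7.7 eV, are about the same.

And how far have the bonds come at the saddle point? By bond order is meant the Wiberg bond order in the IAO basis, by charge the IAO charge, at B3LYP-D3(BJ)/def2-SVP. The forming bonds carry a bond order of 0.29 for N3-C8 at the transition state and a bond order of 0.34 for N6-C1. Inside the partners the calculation has a bond order of 1.49 for N3-N7, a bond order of 2.09 for N7-N6 and a bond order of 2.51 for C8-C1. N3-C8 has covered 23% of the way to its product bond order, and N6-C1 has covered 25% of the way to its product bond order. On average the two forming bonds stand at 24% of their change in bond order. The blind forecast that the transition state would be early holds: the saddle point is early.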